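The forecaster reasoned at the first sight of the ring that the sulfur would leave with both its oxygens as sulfur dioxide, and that the four carbons left behind would relax into a conjugated diene. What does the drawing itself allow us to say? The reactant is `O=[S:1]1(=O)[CH2:9][CH:4]=[C:7](c2ccccc2Cl)[CH2:5]1`. Its five-membered ring runs from S1 through C9, C4, C7 and C5 back to S1, with a double bond between C4 and C7 and an ortho-chlorophenyl group on C7. The products are `O=[S:1]=O` and the diene `[CH2:9]=[CH:4][C:7](=[CH2:5])c1ccccc1Cl`. As drawn, C9-S1 breaks and C5-S1 breaks. C9-C4 rises to a double bond, C7-C5 rises to a double bond, and C4-C7 drops to a single bond.

That much can be read off without any number. Three things have to be known beyond it: what the step costs, how far each bond to sulfur stretches, and where the transition state lies on the path. The forecaster assumed that a single saddle would carry both bonds, each partly broken. The forecaster reasoned that the price would come from breaking two bonds to sulfur at one time, and that the aryl group would lower that price by delocalising the developing density into its ring. The forecaster expected the same group to make the two bonds unequal. With C5 next to the aryl-bearing C7, the forecaster mistakenly took partial radical or anionic character there to be better stabilised, though such character can delocalise into the aryl ring from C9 and not from C5; on that mistaken premise, C5-S1 should be stretched further than C9-S1. The forecaster concluded that these stretches would put the transition state near the middle of the path.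

How high is the climb? A height means nothing until its terms are fixed: barriers are counted from the minimum at the reactant end of the path; unless something else is named they are given in electronic energy, in the gas phase, at B3LYP-D3(BJ)/def2-SVP. Can one figure be trusted alone? A sceptic asks for several. One treatment gives a barrier of 22.1 kcal/mol in electronic energy above the minimum at the reactant end of the path at B3LYP-D3(BJ)/6-31G(d)//B3LYP-D3(BJ)/def2-SVP in the gas phase. Another yields a barrier of 27.7 kcal/mol in electronic energy above the minimum at the reactant end of the path at M06-2X/6-311+G(d,p)//B3LYP-D3(BJ)/def2-SVP in the gas phase. A third brings a barrier of 33.6 kcal/mol in electronic energy above the minimum at the reactant end of the path at ωB97X-D/def2-TZVP//B3LYP-D3(BJ)/def2-SVP in the gas phase. The reference for what follows is a barrier of 19.3 kcal/mol in electronic energy above the minimum at the reactant end of the path at B3LYP-D3(BJ)/def2-SVP in the gas phase, and the blind forecast of 33.0 kcal/mol for the barrier in electronic energy above the minimum at the reactant end of the path at B3LYP-D3(BJ)/def2-SVP in the gas phase came out 13.7 kcal/mol too high.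

Does a surrounding medium matter to this height? Going from the gas phase to the SMD (solvation model based on density) continuum model of acetonitrile at B3LYP-D3(BJ)/def2-SVP, in electronic energy, raises the barrier, counted from the reactant at its lowest located minimum, by 1.6 kcal/mol. For the other solvent, going from the gas phase to the SMD (solvation model based on density) continuum model of toluene at B3LYP-D3(BJ)/def2-SVP, in electronic energy, moves the barrier, counted from the reactant at its lowest located minimum, by 1.0 kcal/mol, which counts as about the same. The far end of the path needs its own number, and there the calculation puts a reaction energy of 3.4 kcal/mol in electronic energy between the minima at the two ends of the path at B3LYP-D3(BJ)/def2-SVP in the gas phase.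

Now the two bonds to sulfur. Any stretch has to be judged from its starting point, and the path opens with C9-S1 at 1.84 Å at the reactant end of the path and C5-S1 at 1.84 Å. At the saddle point the optimised structure has C9-S1 at 2.44 Å at the transition state, and the forecast of 2.38 Å for C9-S1 came out 0.06 Å too short, which counts as a hit. The second bond stands at C5-S1 at 2.18 Å, and the forecast of 2.50 Å for C5-S1 came out 0.32 Å too long.

How much bonding remains at the saddle point? For that question, bond orders are Wiberg bond orders in the IAO basis and charges are IAO charges. The two bonds to sulfur carry a C9-S1 bond order of 0.29 at the transition state and a C5-S1 bond order of 0.42. Along the carbon chain the same structure has a C9-C4 bond order of 1.44, a C7-C5 bond order of 1.30 and a C4-C7 bond order of 1.43.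

What happens to the charges on the atoms involved? Sulfur starts with 1.92 e on S1 at the reactant end of the path and then has 1.52 e on S1 at the transition state. One carbon end starts with -0.44 e on C9 at the reactant end of the path and then has -0.30 e on C9 at the transition state. The other starts with -0.44 e on C5 at the reactant end of the path and then has -0.34 e on C5 at the transition state.

How far have the bonds come? C9-S1 has covered 62% of the way to its product bond order, and C5-S1 has covered 46% of the way to its product bond order. On average the two breaking bonds stand at 54% of their change in bond order, with a synchronicity of 0.86 at the transition state. Is there any halt on the way? Along the path the bonds change in one stage. One question remains: where on the path does the saddle lie? The blind forecast that the transition state would be central holds: the transition state is central. For steps of this kind the more reliable ωB97M-V/def2-TZVP puts the reaction energy about 13 kcal/mol higher than B3LYP-D3(BJ)/def2-SVP does, which would make it about +16 kcal/mol for this step. ωB97M-V/def2-TZVP also gives this step a barrier of 33.4 kcal/mol.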